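`CO[B:7](OC)[C@@H:9]1[CH:6]=[CH:4][CH:2]=[C:1]1c1cccnc1>>CO[B:7](OC)[C@H:6]1[CH:9]=[C:1](c2cccnc2)[CH:2]=[CH:4]1`

`CO[B:7](OC)[C@H:9]1[CH:6]=[CH:4][CH:2]=[C:1]1c1ccncc1>>CO[B:7](OC)[C@@H:6]1[CH:9]=[C:1](c2ccncc2)[CH:2]=[CH:4]1`

As drawn, from left to right, either reaction is a [1,5]-sigmatropic shift of a boryl group around a cyclopentadiene ring.

The single change between the two structures lies in the pyridyl ring on C1: the 3-pyridyl member is joined to C1 through the ring carbon two bonds from the ring nitrogen, the 4-pyridyl member through the ring carbon three bonds from it, opposite the nitrogen. Each reactant is a cyclopentadiene whose five ring carbons are C9, C6, C4, C2 and C1. C9 is the saturated ring carbon; it bears one hydrogen and a dimethoxyboryl group, with B7 as its boron atom. Double bonds are drawn between C6 and C4 and between C2 and C1. In both reactions B7-C6 forms and B7-C9 breaks, so the boryl group ends on the ring neighbour of C9. In the same step, C9-C1 and C4-C2 each rise to a double bond, while C6-C4 and C2-C1 each drop to a single bond. The pyridyl ring stays on C1. This atom forms no bond to boron and breaks none; it stands next to C9, the atom that loses B7, and C9 separates it from C6. The products are cyclopentadienes with C6 as the saturated ring carbon, bearing one hydrogen and the boryl group, and with C9 lying between C6 and the pyridyl-bearing C1.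

The two barriers have the same kind of zero: the reactant at its lowest located minimum; no structure is optimised anew for the other kind of energy: geometries and harmonic frequencies are those of B3LYP-D3(BJ)/def2-SVP; at 1.0 kcal/mol or less a gap counts as too close to call; the numbers compared are barriers at B3LYP-D3(BJ)/def2-SVP in the gas phase; the free energies are for 298.15 K, each molecule taken as an ideal gas at 1 atm.

In electronic energy one finds a barrier of 17.2 kcal/mol for the 3-pyridyl member and of 14.8 kcal/mol for the 4-pyridyl member; the gap is 2.4 kcal/mol, and the lower barrier is the 4-pyridyl member's.

The 3-pyridyl member's barrier stands at 16.3 kcal/mol and the 4-pyridyl member's at 14.6 kcal/mol in free energy; between the two lies a gap of 1.7 kcal/mol, the 4-pyridyl member being the lower.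

The 3-pyridyl member's barrier moves by -0.9 kcal/mol from electronic energy to free energy, the 4-pyridyl member's by -0.2 kcal/mol; taken as the 4-pyridyl member's barrier less the 3-pyridyl member's, the gap is -2.4 kcal/mol in electronic energy and -1.7 kcal/mol in free energy, a move of 0.7 kcal/mol.

Across 71 counted pairs of 53 reactions in this class, barriers move by 0.6 kcal/mol in the median, gaps by 0.3 kcal/mol, each taken without its sign; in eight of ten pairs the gap moves by 0.7 kcal/mol at most; among the 45 pairs with a called gap in electronic energy the order is the same in free energy for 36, the other way round for none and too close to call for 9; this pair is among those counted.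

When a further pair of the class is taken up, the gap in electronic energy carries over to free energy as it is, within 0.7 kcal/mol in eight cases of ten; against a gap's 0.3 kcal/mol, a barrier's own median move is 0.6 kcal/mol: twice as much or more; the 0.7 kcal/mol comes from the spread of the gaps' moves and says nothing of the error of the harmonic treatment.

With 0.7 kcal/mol, the move of this pair's gap lies within the allowance of 0.7 kcal/mol; and the order stands: the lower barrier is the 4-pyridyl member's in electronic energy and in free energy.

How often such an estimate holds was counted on some computed cases of the class; for further cases it may hold less often.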